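`CO[C-:8]([CH:5]=[CH2:2])[N+:7]#[C:1]C`

The question is what happens to the barrier and the transition state of a ring closure when the methoxy group on C8 is exchanged for a 3-pyridyl group.

Both reactions start from the same reacting frame, seen in the methoxy reactant `CO[C-:8]([CH:5]=[CH2:2])[N+:7]#[C:1]C` and in the 3-pyridyl reactant `C[C:1]#[N+:7][C-:8](c1cccnc1)[CH:5]=[CH2:2]`. C8 carries the formal negative charge and a vinyl group, whose inner carbon is C5 and whose end is C2. N7, bonded to C8, carries the formal positive charge and a triple bond to C1, and C1 bears a methyl group. Each reactant ends as a five-membered ring, `CO[C:8]1=[CH:5][CH2:2][C:1](C)=[N:7]1` for the methoxy member and `C[C:1]1=[N:7][C:8](c2cccnc2)=[CH:5][CH2:2]1` for the 3-pyridyl member. C1-C2 is the new bond that closes it, C1-N7 drops to a double bond, C5-C2 drops to a single bond, and C8-C5 rises to a double bond.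

What differs is the group on C8 alone. That group sits directly on a reacting atom, C8, whose bond to C5 changes; C8 itself is neither end of the new bond C1-C2. Three things are open. How high is the barrier in each member? How far does the new bond stand at each transition state? Where does each step end?

Barriers are counted from the reactant at its lowest located minimum; unless something else is named they are given in electronic energy, in the gas phase, at ωB97M-V/def2-TZVP//B3LYP-D3(BJ)/def2-SVP. Turning to the change on C8, going from the methoxy member to the 3-pyridyl member raises the barrier in electronic energy above the reactant at its lowest located minimum at ωB97M-V/def2-TZVP//B3LYP-D3(BJ)/def2-SVP in the gas phase by 1.2 kcal/mol, from 7.8 kcal/mol to 9.0 kcal/mol.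

The group on C8 stands in the chain between the two ends of the new bond, and the next thing to ask about is C1-C2 itself. How long is it at each transition state? In the optimised structures, C1-C2 at the transition state of the 3-pyridyl member, 2.42 Å, is shorter than that bond at the transition state of the methoxy member, 2.47 Å. The bond orders are of Wiberg's kind, in the IAO basis, at B3LYP-D3(BJ)/def2-SVP. How far has that bond come? The share of its change in bond order that C1-C2 has made at the transition state of the methoxy member, 24%, and that at the transition state of the 3-pyridyl member, 25%, are about the same, and the transition state is early in both members.

Each step ends at its ring, and the calculation finds that the reaction energy in electronic energy between the separate, relaxed molecules of the two sides at ωB97M-V/def2-TZVP//B3LYP-D3(BJ)/def2-SVP in the gas phase for the 3-pyridyl member, -52.7 kcal/mol, is higher than that for the methoxy member, -54.4 kcal/mol. A second pair of barriers comes from the method behind the optimised geometries: the barrier in electronic energy above the reactant at its lowest located minimum at B3LYP-D3(BJ)/def2-SVP in the gas phase for the methoxy member, 10.1 kcal/mol, is lower than that for the 3-pyridyl member, 11.5 kcal/mol.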